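Question: for the thermal addition `N#CC[N:2]=[N+:9]=[N-:6].COC[C:3]#[CH:8]>>COC[c:3]1[n:6][n:9][n:2](CC#N)[cH:8]1`, how high is the barrier, how long are the forming bonds at the saddle point, and where on the path does that saddle point lie?

The forecaster could see the drawn structures, the list of bonds that change, and the method to be applied; it could see no number of the calculation. What the drawings show is plain. Partner A is `N#CC[N:2]=[N+:9]=[N-:6]`, which bears N2, N6 and N9, and partner B is `[CH:8]#[C:3]COC`, which bears C3 and C8. N2 carries the cyanomethyl group, N9 is the middle nitrogen, and N6 is the free end of the chain. C8 is the terminal carbon with its hydrogen, and C3 carries the methoxymethyl group. N2-C8 forms and N6-C3 forms, and the product `COCc1cn(CC#N)nn1` holds a five-membered ring.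

The forecaster reasoned that neither molecule is strongly activated. It reasoned that the cyano group is cut off from the azide by a methylene and that it could only trim the climb slightly. The ether group on the alkyne was thought to be insulated in the same way. From this the forecaster expected the barrier of an ordinary, unactivated pairing of this kind, taken down a touch. For the geometry, the forecaster argued that the terminal carbon is the easier one to approach and that the substituted nitrogen is the more nucleophilic end. N2-C8 should therefore be the shorter of the two contacts, and N6-C3 should be somewhat the longer. On the position of the saddle point, the forecaster thought that the strong release of energy would rule out a late one. It reasoned that the contacts would already be close and the alkyne bent, so that the saddle point should be central.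

Now the optimised saddle point, bond by bond. The contact at the terminal carbon comes out as an N2-C8 distance of 2.21 Å at the transition state. The forecast of 2.15 Å for N2-C8 was 0.06 Å too short, which counts as a hit. At the substituted carbon the structure has an N6-C3 distance of 2.18 Å. For this second distance, the forecast of 2.25 Å for N6-C3 was 0.07 Å too long, which counts as a hit.

An energy needs its convention: the level is ωB97M-V/def2-TZVP//B3LYP-D3(BJ)/def2-SVP in the gas phase and the energies are given in electronic energy, unless something else is named; a barrier is counted from the separated molecules. Distorting and bringing the molecules to the saddle point costs a barrier of 17.8 kcal/mol in electronic energy above the separated molecules at ωB97M-V/def2-TZVP//B3LYP-D3(BJ)/def2-SVP in the gas phase. On the height of the climb, the blind forecast of 25.0 kcal/mol for the barrier in electronic energy above the separated molecules at ωB97M-V/def2-TZVP//B3LYP-D3(BJ)/def2-SVP in the gas phase was 7.2 kcal/mol too high.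

What remains is how far along the path this point lies. For that, the charges are IAO charges and the bond orders are of Wiberg's kind, in the IAO basis, at B3LYP-D3(BJ)/def2-SVP. Counted in these bond orders, N2-C8 has made 21% of its change in bond order at the transition state, and N6-C3 has made 21% of its change in bond order. As to the place of the saddle point on the path, the blind forecast that the transition state would be central does not hold: this is an early transition state.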